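The question is which bonds change in this step and how high its barrier is. In the reaction as drawn, `C[Si](C)(C)O[C-:3]([CH:2]=[CH2:4])[N+:9]#[C:5]C>>C[Si](C)(C)O[C:3]1=[CH:2][CH2:4][C:5](C)=[N:9]1`, a trimethylsilyloxy group and a vinyl group sit on the anionic carbon C3, and a methyl group sits on C5. As drawn, from left to right, this step is a 1,5-electrocyclisation of a C-vinyl nitrile ylide.

The reactant `[CH2:4]=[CH:2][C-:3]([N+:9]#[C:5]C)O[Si](C)(C)C` is an open chain with no ring in it. C3 carries the formal negative charge and has three neighbours: the oxygen of the trimethylsilyloxy group, the vinyl carbon C2 and the nitrogen N9. N9 carries the formal positive charge and is joined to C5 by a triple bond. C5 has two neighbours, N9 and the carbon of its methyl group, and bears no hydrogen. C2 bears one hydrogen. C4 is the methylene end of the vinyl group, bears two hydrogens and is joined to C2 by a double bond. The silicon bears three methyl groups and is linked to C3 through the oxygen.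

C4 and C5 are the two ends of the chain, four bonds apart along C2, C3 and N9, so a ring can close between them. C5-C4 forms, and it is the one new bond of the step; no drawn bond breaks. In the same step C3-C2 rises to a double bond and C2-C4 drops to a single bond. The product `C[C:5]1=[N:9][C:3](O[Si](C)(C)C)=[CH:2][CH2:4]1` has a new five-membered ring of C3, C2, C4, C5 and N9 and no formal charges. In it C3 bears the trimethylsilyloxy group, C4 is a ring methylene, and C5 bears the methyl group and a double bond to N9.

The geometries come from B3LYP-D3(BJ)/def2-SVP; the barriers, electronic energies in the gas phase, count from the reactant at its lowest located minimum. At B3LYP-D3(BJ)/def2-SVP this step's barrier is 11.0 kcal/mol, at B3LYP-D3(BJ)/def2-TZVP 10.6 kcal/mol: a move by -0.4 kcal/mol. Over 66 steps of the class, computed alike, that change has a median of -0.7 kcal/mol; its middle eight tenths run from -1.2 kcal/mol to -0.5 kcal/mol: this step lies over the upper end of that span. Add the class's median to a barrier at B3LYP-D3(BJ)/def2-SVP: in eight of ten or more of these steps the sum lay within 0.5 kcal/mol of the barrier at B3LYP-D3(BJ)/def2-TZVP; on a next step of the class allow for as much. This step's own sum, 10.3 kcal/mol, misses its barrier at B3LYP-D3(BJ)/def2-TZVP by 0.3 kcal/mol: within the allowance; that allowance is the span's longer side: a step can lie beyond the nearer end of the span and within the allowance; with nothing added the two barriers lie 0.4 kcal/mol apart; this step is itself among the 66 steps counted.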